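In `[CH3:8][OH:3].N#Cc1ccc([C:7](C2CC2)=[O:5])cc1>>[CH2:8]=[O:3].N#Cc1ccc([C@H:7](C2CC2)[OH:5])cc1`, the carbon C8 on the left carries the hydroxyl oxygen O3 and the hydrogen H8, and the carbonyl carbon C7 carries a cyclopropyl ring and a benzene ring with a cyano group para to it. As drawn, from left to right, this step is an uncatalysed transfer of two hydrogens from an alcohol to a carbonyl group. The bonds H8-C8 and O3-H3 break, and the bonds H8-C7 and H3-O5 form. C8-O3 rises to a double bond and C7-O5 drops to a single bond.

Two questions arise from these changes: what the step costs overall and how high its climb stands. The forecaster reasoned that formaldehyde lacks substituents to donate into its carbonyl and that oxidising methanol to it should be costly. It reasoned that the ketone gains conjugation with the aryl ring and stabilisation from the cyclopropyl group, so that reducing it should release much less. It thought the cyano group should offset that stabilisation only in part. The forecaster concluded that the step should be clearly uphill. The forecaster argued that a hydride moving between carbons with no metal or acid to polarise the carbonyl should be intrinsically expensive. It reasoned that the charge separation at the transition state should be poorly stabilised. It expected the electron-poor ring to help somewhat at C7. It expected the uphill balance to push the transition state later and higher.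

What follows is electronic energy at ωB97M-V/def2-TZVP on geometries from B3LYP-D3(BJ)/def2-SVP in the gas phase wherever nothing else is named, with each barrier counted from the separated molecules. The calculation finds a 33.7 kcal/mol barrier in electronic energy above the separated molecules at ωB97M-V/def2-TZVP//B3LYP-D3(BJ)/def2-SVP in the gas phase. The blind forecast of 43.0 kcal/mol for the barrier in electronic energy above the separated molecules at ωB97M-V/def2-TZVP//B3LYP-D3(BJ)/def2-SVP in the gas phase lies 9.3 kcal/mol over the calculated value.

A second starting point is the minimum at the reactant end of the path. There the climb comes out as a 40.3 kcal/mol barrier in electronic energy above the complex of the two partners at ωB97M-V/def2-TZVP//B3LYP-D3(BJ)/def2-SVP in the gas phase. The distance between the two zeros can also be read on the level used for the geometries. Counted from the complex of the two partners the barrier in electronic energy at B3LYP-D3(BJ)/def2-SVP in the gas phase is 11.3 kcal/mol higher than counted from the separated molecules. Keep basis-set superposition in mind: with a double-zeta basis, partners that sit close use each other's basis functions, so the complex and the saddle point both come out a few kcal/mol too low relative to the separated molecules.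

The next comparison keeps the geometries fixed and changes only the level of theory. On the geometries optimised at B3LYP-D3(BJ)/def2-SVP, the saddle point's and those of the minima on both sides, the barrier in electronic energy above the separated molecules in the gas phase comes to 25.0 kcal/mol at B3LYP-D3(BJ)/def2-SVP, 32.8 kcal/mol at M06-2X/6-311+G(d,p), 33.0 kcal/mol at ωB97X-D/6-311+G(d,p) and 33.7 kcal/mol at ωB97M-V/def2-TZVP. Set against B3LYP-D3(BJ)/def2-SVP, M06-2X/6-311+G(d,p)//B3LYP-D3(BJ)/def2-SVP raises the barrier, counted from the separated molecules, by 7.8 kcal/mol, both in electronic energy in the gas phase. Set against B3LYP-D3(BJ)/def2-SVP, ωB97X-D/6-311+G(d,p)//B3LYP-D3(BJ)/def2-SVP raises the barrier, counted from the separated molecules, by 8.1 kcal/mol, both in electronic energy in the gas phase.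

The last question is where the step leads. The path ends with a reaction energy of 11.5 kcal/mol in electronic energy between the minima at the two ends of the path at ωB97M-V/def2-TZVP//B3LYP-D3(BJ)/def2-SVP in the gas phase. The same path shows a reaction energy of 14.3 kcal/mol in electronic energy between the minima at the two ends of the path at B3LYP-D3(BJ)/def2-SVP in the gas phase. The two sides show a reaction energy of 11.1 kcal/mol in electronic energy between the separate, relaxed molecules of the two sides at ωB97M-V/def2-TZVP//B3LYP-D3(BJ)/def2-SVP in the gas phase. The blind forecast of 12.0 kcal/mol for the reaction energy in electronic energy between the separate, relaxed molecules of the two sides at ωB97M-V/def2-TZVP//B3LYP-D3(BJ)/def2-SVP in the gas phase lies 0.9 kcal/mol over the calculated value and counts as a hit.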